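`C=C[N:5]=[N+:3]=[N-:6].C/[CH:4]=[CH:9]\[N+](=O)[O-]>>C=C[N:5]1[N:3]=[N:6][C@@H:9]([N+](=O)[O-])[C@H:4]1C`

`C[N:5]=[N+:3]=[N-:6].C/[CH:4]=[CH:9]\[N+](=O)[O-]>>C[N:5]1[N:3]=[N:6][C@H:9]([N+](=O)[O-])[C@@H:4]1C`

The two reactions drawn here belong to one class: read from left to right, each is a 1,3-dipolar cycloaddition of an azide to an alkene.

The vinyl member and the methyl member differ at one spot: the group on N5 of the azide, a vinyl group in the vinyl member and a methyl group in the methyl member. The rest of the two drawings is the same, except that the product rings are drawn as mirror images; the hand is arbitrary, as each reaction gives both enantiomers. Each azide is an unbranched chain of three nitrogens, with N5 at the substituted end, N3 in the middle and N6 at the free end. The partner in both reactions is one alkene, a propene with its double bond between C4 and C9; C4 carries a methyl group and C9 a nitro group. Two new bonds form in each reaction, N5-C4 and N6-C9, and C4-C9 drops to a single bond, as does N5-N3. No bond breaks in the drawing. The group that is changed sits directly on N5, an atom that takes up one of the new bonds. The vinyl group keeps its own carbon-carbon double bond in the product. Each product is a triazoline, a five-membered ring of N5, N3, N6, C9 and C4, with a double bond between N3 and N6, the nitro group on C9, the methyl group on C4 and the varied group on N5.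

At 1.0 kcal/mol or less a gap counts as too close to call; for either member a barrier is the height above the separated molecules; one set of geometries, from the gas phase, serves both media; the numbers compared are electronic energies at B3LYP-D3(BJ)/def2-SVP. The vinyl member comes to a barrier of 12.8 kcal/mol in the gas phase, the methyl member to one of 11.6 kcal/mol; between the two lies a gap of 1.2 kcal/mol, the methyl member being the lower. The barriers in a conductor-like polarizable continuum model of toluene are 13.0 kcal/mol for the vinyl member and 11.8 kcal/mol for the methyl member: the two lie 1.2 kcal/mol apart, and the methyl member has the lower barrier. Between the gas phase and the conductor-like model of toluene the two barriers move by +0.2 kcal/mol (the vinyl member) and +0.2 kcal/mol (the methyl member); the gap, the methyl member's barrier less the vinyl member's, stays at -1.2 kcal/mol: unchanged to the tenth. Taking the counted pairs of the class together, 490 pairs of 505 reactions, the sizes of the moves have these medians: 0.8 kcal/mol for a barrier, 0.3 kcal/mol for a gap; for eight of ten gaps the move is 0.6 kcal/mol or less; of the 278 pairs whose gap is called in the gas phase, the order in the conductor-like model of toluene is the same in 253, the reverse in none and too close to call in 25; this pair is among those counted. If a further pair of this class is in question, what the gap is in the gas phase serves as the estimate in the conductor-like model of toluene, and eight of ten stay within 0.6 kcal/mol of that; against a gap's 0.3 kcal/mol, a barrier's own median move is 0.8 kcal/mol: twice as much or more; none of these numbers says how accurate the continuum model is. For this pair the gap's move is 0.0 kcal/mol: within the 0.6 kcal/mol that covers eight cases of ten; and the order stands: the lower barrier is the methyl member's in the gas phase and in the conductor-like model of toluene.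

How often such an estimate holds was counted on some computed cases of the class; for further cases it may hold less often.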